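Bonds first, straight from the drawing: `C[C:6](=[O:3])[C@@H:8](C(F)(F)F)[SiH3:1]>>C/[C:6]([O:3][SiH3:1])=[CH:8]\C(F)(F)F`. Si1-O3 forms and Si1-C8 breaks, so the silyl group ends up on O3. C8-C6 rises to a double bond and C6-O3 drops to a single bond, and both drawn ends show this directly. On the left, C6 carries the methyl group and O3, while C8 carries the trifluoromethyl group, the silyl group and one hydrogen. On the right, C8 keeps the trifluoromethyl group and its hydrogen, and O3 links C6 to silicon. The step drawn here, read from left to right, is a 1,3-shift of a silyl group from carbon to oxygen.

Things to pin down for later: how high is the barrier of this step, and which number do I write down when someone asks for "the barrier"? How far does that number move as the bare electronic energy gets its corrections? And where does the step end up? One saddle point can carry several correct numbers, so each one needs its label.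

For the bookkeeping, the level is ωB97M-V/def2-TZVP//B3LYP-D3(BJ)/def2-SVP in the gas phase and the energies are given in electronic energy, unless something else is named; a barrier is counted from the reactant at its lowest located minimum. Bare electronic energy comes first: the saddle point carries a barrier in electronic energy above the reactant at its lowest located minimum at ωB97M-V/def2-TZVP//B3LYP-D3(BJ)/def2-SVP in the gas phase that comes to 25.1 kcal/mol. Next in line is zero-point energy, with a barrier in electronic energy with zero-point energy above the reactant at its lowest located minimum at ωB97M-V/def2-TZVP//B3LYP-D3(BJ)/def2-SVP in the gas phase that comes to 24.4 kcal/mol. Going from electronic energy to electronic energy with zero-point energy at B3LYP-D3(BJ)/def2-SVP in the gas phase moves the barrier, counted from the reactant at its lowest located minimum, by 0.7 kcal/mol, which counts as about the same. Enthalpy is the next entry, and here the step has a barrier in enthalpy above the reactant at its lowest located minimum at ωB97M-V/def2-TZVP//B3LYP-D3(BJ)/def2-SVP in the gas phase that comes to 24.0 kcal/mol. On to free energy, where the harmonic treatment gives a barrier in free energy (harmonic, 1 atm) above the reactant at its lowest located minimum at ωB97M-V/def2-TZVP//B3LYP-D3(BJ)/def2-SVP in the gas phase that comes to 24.6 kcal/mol. Going from electronic energy to free energy (harmonic, 1 atm) at B3LYP-D3(BJ)/def2-SVP in the gas phase moves the barrier, counted from the reactant at its lowest located minimum, by 0.5 kcal/mol, which counts as about the same.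

Note to self on the low modes: the treatment after Grimme gives each vibration an entropy between that of a harmonic oscillator and that of a free rotor, closer to the rotor the softer the vibration, while zero-point energy and enthalpy stay harmonic. With that treatment the calculation has a barrier in free energy (low modes after Grimme, 1 atm) above the reactant at its lowest located minimum at ωB97M-V/def2-TZVP//B3LYP-D3(BJ)/def2-SVP in the gas phase that comes to 24.7 kcal/mol. Going from electronic energy to free energy (low modes after Grimme, 1 atm) at B3LYP-D3(BJ)/def2-SVP in the gas phase moves the barrier, counted from the reactant at its lowest located minimum, by 0.4 kcal/mol, which counts as about the same.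

The standard state is the last thing to vary. The harmonic route lands on a barrier in free energy (harmonic, 1 M) above the reactant at its lowest located minimum at ωB97M-V/def2-TZVP//B3LYP-D3(BJ)/def2-SVP in the gas phase that comes to 24.6 kcal/mol. The route with low modes after Grimme lands on a barrier in free energy (low modes after Grimme, 1 M) above the reactant at its lowest located minimum at ωB97M-V/def2-TZVP//B3LYP-D3(BJ)/def2-SVP in the gas phase that comes to 24.7 kcal/mol.

Now for where the step leads. The path has a reaction energy in electronic energy between the minima at the two ends of the path at B3LYP-D3(BJ)/def2-SVP in the gas phase that comes to -7.5 kcal/mol. The calculation shows a reaction energy in electronic energy between the minima at the two ends of the path at ωB97M-V/def2-TZVP//B3LYP-D3(BJ)/def2-SVP in the gas phase that comes to -10.1 kcal/mol.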